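I start at the reactant end of the path, with every bond as drawn. The step is `CC(C)C[S@@:9](=O)[O:2][C:5](C)(C)[C:7]#[CH:8]>>CC(C)C[S:9](=O)([CH:8]=[C:7]=[C:5](C)C)=[O:2]`. The step drawn here, read from left to right, is a [2,3] rearrangement of a propargyl sulfinate to an allenyl sulfone.

I read the left side. S9 carries a branched four-carbon chain and a doubly bonded oxygen. S9 is also singly bonded to O2. O2 links on to C5. C5 bears two methyl groups and C7. C7 is triply bonded to the terminal carbon C8, which holds one hydrogen.

Now the right side. S9 holds the same chain, both oxygens and C8. C8, C7 and C5 form a chain of two double bonds. C5 keeps its two methyl groups and has no oxygen left.

I list the changes. C8-S9 forms. C5-O2 breaks. C7-C5 rises to a double bond. C8-C7 drops to a double bond. O2-S9 rises to a double bond. So O2 stays on S9, and S9 takes up C8, two atoms along the chain from C5. The reacting atoms S9, O2, C5, C7 and C8 form a ring of five atoms at the transition state.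

That settles the drawing. I need my terms for the rest. The level is B3LYP-D3(BJ)/def2-SVP in the gas phase, the energies are given in electronic energy and a barrier is counted from the minimum at the reactant end of the path, unless something else is named. By bond order is meant the Wiberg bond order in the IAO basis.

Now I walk the path. The path has a single stage. Where does the transition state lie? The transition state is reached at 39% of the stretch of the path in which the bonds change. How high is that point? The computed path has a barrier of 30.3 kcal/mol in electronic energy above the minimum at the reactant end of the path at B3LYP-D3(BJ)/def2-SVP in the gas phase. Right beside it stands a barrier of 30.7 kcal/mol in electronic energy above the minimum at the reactant end of the path at ωB97M-V/def2-TZVP//B3LYP-D3(BJ)/def2-SVP in the gas phase.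

I stay at that point and turn to the two drawn bonds. How long are C8-S9 and C5-O2 there, and what bond orders do they carry? Once 39% of the stretch of the path in which the bonds change lies behind, the electronic energy at B3LYP-D3(BJ)/def2-SVP in the gas phase has come to 30.3 kcal/mol above the minimum at the reactant end of the path; C8-S9 measures 2.38 Å (bond order 0.27), C5-O2 measures 1.92 Å (0.43). How far have these two bonds come at the transition state? The two forming and breaking bonds have made 45% of their change in bond order at the transition state, on average: by that measure (under 40% early, over 60% late) it is central; where it lies on the way, in per cent of the stretch, is another measure.

I go on along the path. My eyes stay on S9 and C8, and on C5 and O2. Once 98% of the stretch of the path in which the bonds change lies behind, the electronic energy at B3LYP-D3(BJ)/def2-SVP in the gas phase has come to 12.8 kcal/mol above the minimum at the reactant end of the path; C8-S9 measures 1.88 Å (bond order 0.70), C5-O2 measures 2.41 Å (0.05). At 98% of that stretch the path is not yet at its end: the energy there lies 13.5 kcal/mol above the minimum at the product end of the path. The calculation gives a reaction energy of -0.7 kcal/mol in electronic energy between the minima at the two ends of the path at B3LYP-D3(BJ)/def2-SVP in the gas phase. Oxidised sulfur needs a larger basis than def2-SVP. This step's reaction energy is better taken from ωB97M-V/def2-TZVP, which on the same geometries gives -12.2 kcal/mol.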